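Let me start with what the forecaster had. It had the structures, the bonds that change, the level, the medium and the question. It had no number from the calculation. So I start where it started.

`[CH:1]1=[CH:9][C@H:5](Cc2ccccc2)[CH2:8]1` is a four-membered ring with one double bond, C9-C1. C5 bears a hydrogen and a benzyl group. C8 is a methylene carbon. In `[CH2:8]=[CH:1]/[CH:9]=[CH:5]/Cc1ccccc1` the ring is gone, and an open chain carries the benzyl group at one end. I go through the bonds one at a time. C5-C8 breaks. C5-C9 rises to a double bond. C1-C8 rises to a double bond. C9-C1 drops to a single bond. One ring bond is lost and a conjugated diene appears.

Now the forecaster's reasoning. The forecaster judged this to be a thermal electrocyclic ring opening of a cyclobutene. It reasoned that a saturated carbon keeps the benzyl group's electronic influence on the breaking bond small. It also expected no conjugation between that group and the developing diene at the transition state. The forecaster concluded that the barrier should be essentially that of a lightly alkyl-substituted cyclobutene.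

Then the breaking bond. The forecaster pictured C5-C8 stretched well beyond a single bond at the transition state, and it expected that bond to stay short of the nonbonded distance in the product.

Then the position of the transition state. The forecaster reasoned that a strongly exothermic concerted step should have a transition state that is not late. It also thought that the termini must twist substantially before the bond truly breaks. The forecaster concluded that the transition state should be central.

Now the calculation. I take the height of the climb. Unless something else is named, an energy here is an electronic energy at ωB97M-V/def2-TZVP on geometries from B3LYP-D3(BJ)/def2-SVP in the gas phase, and a barrier is counted from the reactant at its lowest located minimum. On the geometries optimised at B3LYP-D3(BJ)/def2-SVP, the saddle point's and those of the minima on both sides, the barrier in electronic energy above the reactant at its lowest located minimum in the gas phase comes to 33.4 kcal/mol at B3LYP-D3(BJ)/def2-SVP, 33.4 kcal/mol at B3LYP-D3(BJ)/6-31G(d), 31.2 kcal/mol at B3LYP-D3(BJ)/def2-TZVP, 35.5 kcal/mol at M06-2X/def2-TZVP and 35.7 kcal/mol at ωB97M-V/def2-TZVP. The blind forecast of 33.0 kcal/mol for the barrier in electronic energy above the reactant at its lowest located minimum at ωB97M-V/def2-TZVP//B3LYP-D3(BJ)/def2-SVP in the gas phase was 2.7 kcal/mol too low.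

What does a surrounding medium do to that climb? Going from the gas phase to the SMD (solvation model based on density) continuum model of acetonitrile at B3LYP-D3(BJ)/def2-SVP, in electronic energy, moves the barrier, counted from the reactant at its lowest located minimum, by 0.3 kcal/mol, which counts as about the same. Going from the gas phase to the SMD (solvation model based on density) continuum model of toluene at B3LYP-D3(BJ)/def2-SVP, in electronic energy, moves the barrier, counted from the reactant at its lowest located minimum, by 0.6 kcal/mol, which counts as about the same.

What is the shape of the path? The path runs in one stage.

I turn to the breaking bond. The optimised structures have a C5-C8 distance of 1.57 Å at the reactant end of the path and a C5-C8 distance of 2.15 Å at the transition state. The forecast of 2.14 Å for C5-C8 was 0.01 Å too short, which counts as a hit.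

Next I look at the electrons. Charges are IAO charges and bond orders are Wiberg bond orders in the IAO basis, at B3LYP-D3(BJ)/def2-SVP. I stay at the two ends of the breaking bond. The charges there begin with -0.08 e on C5 at the reactant end of the path and -0.09 e on C5 at the transition state. At the methylene end I read -0.24 e on C8 at the reactant end of the path and -0.27 e on C8 at the transition state.

Now I ask how far each bond has come. I read C5-C8 with a bond order of 0.60, C5-C9 with a bond order of 1.33 and C1-C8 with a bond order of 1.37. Then comes C9-C1 with a bond order of 1.59. C5-C8 stands at 43% of its change in bond order. As for the position of the transition state on the path, the blind forecast that the transition state would be central holds: this is a central transition state.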